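`COC(C[C@:3](C)([CH3:1])[Se@:4](C)=[O:7])OC`

Look at the labels: which bonds among H1, O7, C1, C3 and Se4 have to be made and broken in `COC(C[C@:3](C)([CH3:1])[Se@:4](C)=[O:7])OC>>COC(C[C:3](C)=[CH2:1])OC.C[Se:4][OH:7]`? The step drawn here, read from left to right, is a selenoxide syn elimination.

You can count the changes straight from the drawing: one bond forms and two break. H1-O7 is the new bond. H1-C1 breaks, and H1 passes from C1 to O7. C3-Se4 breaks as well, and C1-C3 rises to a double bond.

What sits at the reacting atoms? In the reactant, Se4 carries a methyl group, C3 and O7, with the selenium-oxygen bond drawn double. C3 carries C1, which is a methyl group, a second methyl group, Se4 and a methylene group. That methylene group leads on to a carbon with two methoxy groups and one hydrogen.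

And what do you have on the right? There are two molecules. One is an alkene in which C1 is a methylene end. In the other, Se4 carries a methyl group and O7, the selenium-oxygen bond is drawn single, and O7 carries the former H1.

Barriers are heights above the reactant at its lowest located minimum; the geometries are those optimised in the gas phase, and a solvent model enters by single-point energies on them; one level serves throughout, B3LYP-D3(BJ)/def2-SVP, and the energies are electronic. This step's barrier stands at 19.5 kcal/mol in the gas phase and at 19.7 kcal/mol in a conductor-like polarizable continuum model of toluene: a change of +0.2 kcal/mol. Across the 134 steps counted in this class, the shift of the barrier has +1.1 kcal/mol as its median and +0.4 kcal/mol to +1.5 kcal/mol as the span of eight in ten; this step belongs to those counted and lies below that span. Turning to a further step of this class, the class's rule gives that step's barrier in the conductor-like model of toluene as the one in the gas phase plus 1.1 kcal/mol, the margin being 0.7 kcal/mol, the farthest that the span runs from its median; no error of a continuum model is in that margin, only the spread of the shift; at 0.7 kcal/mol the margin is over half of the median's 1.1 kcal/mol: the rule says which way the barrier shifts rather than how far. With this step's own numbers the rule reads 19.5 kcal/mol plus 1.1 kcal/mol, or 20.6 kcal/mol; in the conductor-like model of toluene the calculation finds 19.7 kcal/mol; the two lie 0.9 kcal/mol apart, outside the margin; with nothing added the gap would be 0.2 kcal/mol: on this step the rule does worse than leaving the barrier as it is. B3LYP-D3(BJ)/def2-SVP puts this step's gas-phase barrier too low: on the same geometries ωB97M-V/def2-TZVP gives 26.5 kcal/mol.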